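The forecaster thought at once of a dipole adding across a ring double bond. Let us put both molecules on the board before we follow that thought: partner A is `C=C[C:8]#[N+:1][O-:7]`, which bears N1, O7 and C8, and partner B is `O=C1CC[CH:5]=[C:6]1Br`, which bears C5 and C6. Written out with its labels, the whole step is `C=C[C:8]#[N+:1][O-:7].O=C1CC[CH:5]=[C:6]1Br>>C=C[C:8]1=[N:1][O:7][C@H:5]2CCC(=O)[C@@:6]12Br`.

What the drawing tells us is plain enough. C8-C6 forms and O7-C5 forms, so a new ring is closed onto the carbon ring that partner B already has. C6 bears the bromine and sits beside the carbonyl carbon; C5 bears a hydrogen. On the other molecule, C8 carries the vinyl group, and O7 has the formal negative charge at the far end of the three-atom unit. At the saddle point the reacting atoms form a ring of five atoms.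

Now the forecaster's line of thought. It reasoned that the vinyl group conjugates with the three-atom unit of the dipole, and that this should make the dipole somewhat less reactive. The forecaster pictured the ring double bond as short of electrons because of the carbonyl next to it, and it expected this to make the climb easier. The bromine on the carbon that becomes quaternary was expected to push the climb back up. Weighing these against each other, the forecaster guessed a barrier of middling height from the complex.

On the geometry, the forecaster expected the carbon-carbon contact to be the tighter of the two new contacts, while the oxygen-carbon contact would trail it. It reasoned that the bromine and the quaternary carbon would stretch the carbon-carbon contact beyond what an unsubstituted alkene would show. The forecaster judged that both contacts would still stand beyond their final lengths at the saddle point, and it expected an early transition state, since it thought that making two sigma bonds should release much heat.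

Let us turn to the calculation, and begin with the geometry. We take the carbon-carbon contact at the top of the path, where the optimised structure has C8-C6 measuring 2.20 Å at the transition state. The forecast of 2.20 Å for C8-C6 is exactly the calculated value and counts as a hit. For scale, the same pair of atoms ends as C8-C6 measuring 1.51 Å at the product end of the path. Next we look at the oxygen end, and there we find O7-C5 measuring 2.15 Å at the transition state. As to that second contact, the forecast of 2.50 Å for O7-C5 is 0.35 Å longer than the calculated value. This pair of atoms finishes as O7-C5 measuring 1.45 Å at the product end of the path.

Lengths are one way to ask how far a bond has come; bond orders are another. A word on definitions: charges are IAO charges and bond orders are Wiberg bond orders in the IAO basis, at B3LYP-D3(BJ)/def2-SVP. Counted that way, C8-C6 has made 30% of its change in bond order at the transition state, and O7-C5 has made 32% of its change in bond order. Over the pair, the two forming bonds have made 31% of their change in bond order on average. Where on the path does that place the saddle point? The blind forecast that the transition state would be early holds: the saddle point is early.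

We also want to know what the climb is made of, and for that we need energies. Our convention on the board: barriers are counted from the complex of the two partners; unless something else is named they are given in enthalpy, in the gas phase, at ωB97M-V/def2-TZVP//B3LYP-D3(BJ)/def2-SVP. We split the climb into what it costs to bend each molecule and what the two bent molecules get back from each other. In the calculation, the 22.0 kcal/mol of electronic energy to distort partner A, the 6.8 kcal/mol of electronic energy to distort partner B and the electronic interaction energy of -21.9 kcal/mol between them add up to the barrier of 6.9 kcal/mol in electronic energy above the separated molecules at B3LYP-D3(BJ)/def2-SVP in the gas phase.

That leaves the height of the barrier itself, counted from the complex. What does the calculation give? It comes out as a 19.2 kcal/mol barrier in enthalpy above the complex of the two partners at ωB97M-V/def2-TZVP//B3LYP-D3(BJ)/def2-SVP in the gas phase. Set against this number, the blind forecast of 13.5 kcal/mol for the barrier in enthalpy above the complex of the two partners at ωB97M-V/def2-TZVP//B3LYP-D3(BJ)/def2-SVP in the gas phase lies 5.7 kcal/mol under the calculated value.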